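The question is how the step `CC(=O)[C:1]#[N+:9][N-:5]C.C/[CH:4]=[CH:7]/CO>>CC(=O)[C:1]1=[N:9][N:5](C)[C@@H:4](C)[C@@H:7]1CO` runs from its reactant end to its product end, and where along that run its transition state lies.

The step drawn here, read from left to right, is a 1,3-dipolar cycloaddition of a nitrile imine to an alkene.

At the reactant end stand two separate molecules, the nitrile imine `CC(=O)[C:1]#[N+:9][N-:5]C` and the alkene `C/[CH:4]=[CH:7]/CO`. In the nitrile imine, three atoms form a chain: C1, N9 and N5. C1 carries the acetyl group and is drawn triple-bonded to N9. N9 bears a formal positive charge, and N5, which carries a methyl group, bears a formal negative charge. In the alkene, C4 and C7 are joined by a double bond; C4 carries a methyl group and C7 a hydroxymethyl group. The two ends of the chain, C1 and N5, are the atoms that add across C4 and C7.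

The drawn product `CC(=O)[C:1]1=[N:9][N:5](C)[C@@H:4](C)[C@@H:7]1CO` shows what has to change. Its ring has five members. Two bonds form, C1-C7 and N5-C4. C7-C4 drops to a single bond. C1-N9 is drawn triple on the left and double on the right. The formal charges are gone from the drawing on the right, and N9 sits in the ring between C1 and N5. The acetyl group stays on C1 and the methyl group on N5, while C4 and C7 are now stereocentres, each still with its own group.

From here on, unless the sentence names something else, read every energy as electronic energy at B3LYP-D3(BJ)/def2-SVP in the gas phase and every barrier as measured from the complex of the two partners. Charges are IAO charges and bond orders are Wiberg bond orders in the IAO basis.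

The atoms to watch are C1 and C7 on one side of the new ring, and N5 and C4 on the other. 2% of the way along the stretch of the path in which the bonds change, the electronic energy at B3LYP-D3(BJ)/def2-SVP in the gas phase lies 5.8 kcal/mol above the complex of the two partners; C1-C7 measures 2.69 Å (bond order 0.06), N5-C4 measures 2.74 Å (0.05).

Where along this stretch does the transition state lie? The transition state is reached at 26% of the stretch of the path in which the bonds change.

How high does it stand? The calculation gives an 8.4 kcal/mol barrier in electronic energy above the complex of the two partners at B3LYP-D3(BJ)/def2-SVP in the gas phase. Beside it stands an 11.8 kcal/mol barrier in electronic energy above the complex of the two partners at ωB97M-V/def2-TZVP//B3LYP-D3(BJ)/def2-SVP in the gas phase.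

How far have the two forming bonds come at the transition state? The two forming bonds have made 19% of their change in bond order at the transition state, on average: by that measure (under 40% early, over 60% late) it is early; where it lies on the way, in per cent of the stretch, is another measure.

The path runs in one stage.

Past the transition state, C1-C7 and N5-C4 are the bonds to look at again. 51% of the way along the stretch of the path in which the bonds change, the electronic energy at B3LYP-D3(BJ)/def2-SVP in the gas phase lies 0.4 kcal/mol above the complex of the two partners; C1-C7 measures 2.02 Å (bond order 0.59), N5-C4 measures 2.28 Å (0.41).

At 51% of that stretch the path is not yet at its end: the energy there lies 66.6 kcal/mol above the minimum at the product end of the path. The step has a reaction energy that comes to -66.2 kcal/mol in electronic energy between the minima at the two ends of the path at B3LYP-D3(BJ)/def2-SVP in the gas phase.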